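Of the three bonds that must change in this step, which has travelled furthest by the time the system reaches its saddle point? The step as drawn is `CCOC(=O)[CH2:2][C:6](=[O:1])[N-:4][N+:7](C)(C)C>>CCOC(=O)[CH2:2][N:4]=[C:6]=[O:1].C[N:7](C)C`. As drawn, from left to right, this step is a Curtius-type rearrangement of an N-acyl aminimide, the carbon group passing from the acyl carbon to nitrogen as the tertiary amine leaves.

In the reactant, N4 carries the formal negative charge and is bonded to C6 and to N7; N7 carries the formal positive charge and three methyl groups. C6 is the acyl carbon, double-bonded to O1 and bonded to C2, a methylene carbon that also bears the ethyl ester group. In the products, C2 is bonded to N4, C6 is double-bonded to both N4 and O1, and N7 has become the neutral amine. So C2-N4 forms, C2-C6 breaks and N4-N7 breaks, while C6-N4 rises to a double bond. Do these changes belong to one event or to several, and in what order do they run? The path has a single stage, and the transition state has a single imaginary frequency of 557i cm-1.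

What do the reacting atoms look like at that point? The optimised structure has 2.02 Å for C2-N4 and 1.85 Å for C2-C6 and 2.20 Å for N4-N7 at the transition state. The two bonds that break begin as C2-C6 at 1.54 Å at the reactant end of the path and N4-N7 at 1.47 Å, and the new bond ends as C2-N4 at 1.43 Å at the product end of the path.

How far has each bond come? Here, by bond order is meant the Wiberg bond order in the IAO basis, by charge the IAO charge, at B3LYP-D3(BJ)/def2-SVP. N4-N7 has covered 73% of the way to its product bond order at the transition state, C2-C6 has covered 54% of the way to its product bond order, and C2-N4 has covered 33% of the way to its product bond order. The bond order of N4-N7 at the transition state, 0.25, is smaller than that of C2-C6, 0.43. At the transition state, N4-N7 is further along than C2-C6, and at the transition state, C2-N4 is less advanced than N4-N7. Along the path C2-N4 lags behind N4-N7.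

Where between reactant and product does this crossing lie? The three forming and breaking bonds have made 54% of their change in bond order on average at the transition state, and the saddle point is central.

What happens to the charge on the two nitrogens as N4-N7 opens? The calculation shows N7 with a charge of 0.17 e at the reactant end of the path and N7 with a charge of -0.11 e at the transition state. The same comparison for the other nitrogen has N4 with a charge of -0.47 e at the reactant end of the path and N4 with a charge of -0.31 e at the transition state.

How high is the crossing, and where does the step end? For these energies, unless the sentence names something else, read every energy as electronic energy at ωB97M-V/def2-TZVP on geometries from B3LYP-D3(BJ)/def2-SVP in the gas phase and every barrier as measured from the reactant at its lowest located minimum. The calculation arrives at a barrier of 40.3 kcal/mol above the reactant at its lowest located minimum, in electronic energy at ωB97M-V/def2-TZVP//B3LYP-D3(BJ)/def2-SVP in the gas phase. The step closes with a reaction energy that comes to -14.3 kcal/mol between the separate, relaxed molecules of the two sides, in electronic energy at ωB97M-V/def2-TZVP//B3LYP-D3(BJ)/def2-SVP in the gas phase.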